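Consider first what the drawing itself shows in `COCS(=O)(=O)[N:9]=[S@:6](C)[CH2:7][C:8](C)=[CH2:5]>>COCS(=O)(=O)[N:9]([CH2:5][C:8](C)=[CH2:7])[S:6]C`. On the left, sulfur S6 carries a methyl group, the allylic methylene C7 and a double bond to N9. N9 bears a sulfonyl group, and the far end of that group is a methoxymethyl chain. C7 is joined to C8, which holds a methyl group and a double bond to the terminal methylene C5. On the right, N9 keeps the sulfonyl group and S6 with its methyl group, and it now carries the allyl unit through C5. The step drawn here, read from left to right, is a [2,3] rearrangement of an allyl sulfilimine to an N-allyl sulfenamide. C5-N9 forms and C7-S6 breaks, while C5-C8 and S6-N9 drop to single bonds and C8-C7 rises to a double bond.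

From these structures the forecaster reasoned that a polarized ylide-like link between S6 and N9 would turn into an ordinary neutral sulfenamide with a large driving force. The transition state should therefore resemble the reactant and lie early on the path. The forecaster expected C7-S6 to change before C5-N9, since the positive sulfur should release the allyl fragment readily and the sulfonylated nitrogen should be reluctant to bond until that fragment is partly freed. The forecaster pictured both changes as one continuous motion through a single transition state, with no intermediate along the way. The forecaster expected the deactivating sulfonyl group to nudge the barrier up.

For the path taken up now, here the level is B3LYP-D3(BJ)/def2-SVP in the gas phase, energies are told in electronic energy and a barrier is measured from the minimum at the reactant end of the path, save where something else is named. In addition, by bond order is meant the Wiberg bond order in the IAO basis.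

Where along the path does the transition state lie? The transition state lies at 38% of the stretch of the path in which the bonds change. The two bonds to watch there are C5-N9 and C7-S6: at 38% of the stretch of the path in which the bonds change, the electronic energy at B3LYP-D3(BJ)/def2-SVP in the gas phase is 8.6 kcal/mol above the minimum at the reactant end of the path, with C5-N9 at 2.41 Å (bond order 0.23), C7-S6 at 2.39 Å (0.41). The blind forecast that the transition state would be early holds: the two forming and breaking bonds have made 36% of their change in bond order at the transition state, on average: by that measure (under 40% early, over 60% late) it is early; where it lies on the way, in per cent of the stretch, is another measure.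

Do C7-S6 and C5-N9 change together or one after the other? The blind forecast that C7-S6 would change before C5-N9 along the path holds: along the path C7-S6 changes before C5-N9. In terms of progress, C7-S6 has made half of its change by 40% of the stretch of the path in which the bonds change, and C5-N9 has made half of its change by 63% of that stretch. On the profile as a whole, the blind forecast that the path would run in one stage holds: the path has a single stage.

The climb to the saddle point comes out as a 19.3 kcal/mol barrier above the minimum at the reactant end of the path, in electronic energy at ωB97M-V/def2-TZVP//B3LYP-D3(BJ)/def2-SVP in the gas phase. Beside it stands an 8.6 kcal/mol barrier above the minimum at the reactant end of the path, in electronic energy at B3LYP-D3(BJ)/def2-SVP in the gas phase. The blind forecast of 22.0 kcal/mol for the barrier in electronic energy above the minimum at the reactant end of the path at B3LYP-D3(BJ)/def2-SVP in the gas phase turned out 13.4 kcal/mol too high.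

Then come the same two bonds, C5-N9 and C7-S6, once more: at 99% of the stretch of the path in which the bonds change, the electronic energy at B3LYP-D3(BJ)/def2-SVP in the gas phase is 14.2 kcal/mol below the minimum at the reactant end of the path, with C5-N9 at 1.56 Å (bond order 0.90), C7-S6 at 2.88 Å (0.03). The path goes on beyond the point at 99% of that stretch: the energy there is still 17.7 kcal/mol above the minimum at the product end of the path. The step has a reaction energy that comes to -31.9 kcal/mol between the minima at the two ends of the path, in electronic energy at B3LYP-D3(BJ)/def2-SVP in the gas phase. Oxidised sulfur needs a larger basis than def2-SVP. With the geometries unchanged, a better level, ωB97M-V/def2-TZVP, gives this step a reaction energy of -22.8 kcal/mol.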